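The ring of atoms in which the bonds change belongs to the step `C[N:3](N)[CH2:7]C.N[CH:1]=[O:4]>>C[N:3](N)[CH:1](N)[O:4][CH2:7]C`, and at the saddle point it holds four atoms: N3, C1, O4 and C7. The class of this step gathers steps that start from two molecules, drawn from a public data set and recomputed at one level, in each of which, as here, a carbon-nitrogen bond forms, a carbon-oxygen bond forms, a carbon-nitrogen bond breaks and a carbon-oxygen double bond becomes a single bond. Of a structure only the changing bonds, and which of them have an atom in common, decide on membership; 10 non-hydrogen atoms is the largest member's size. One molecule is a hydrazine whose N3 carries a methyl group, an amino group and an ethyl group. C7 is the methylene carbon of that ethyl group, bonded to N3 and to a terminal methyl group. The other molecule is formamide, whose C1 carries a hydrogen atom, an amino group and a double bond to O4. O4 has no other bond. N3-C1 forms, joining the substituted nitrogen of the hydrazine to the carbonyl carbon. C7-N3 breaks, which parts the ethyl group from N3. C7-O4 forms, bonding that same ethyl group to the carbonyl oxygen. C1-O4 drops to a single bond. In the product, C1 bears a hydrogen atom, an amino group, N3 and O4; N3 bears C1, a methyl group and an amino group; O4 bears C1 and C7, as the oxygen of an ethoxy group. The two barriers told here count from the separated molecules; in this class two molecules meet at the saddle point; all at B3LYP-D3(BJ)/def2-SVP, geometries and harmonic frequencies too, as ideal gases at 298.15 K and 1 atm each. Zero-point energy, thermal enthalpy and entropy all change on the way up; the first two changes, and minus the temperature times the third, make the electronic barrier a free energy of activation. In free energy the barrier of this step reads 77.2 kcal/mol, in electronic energy 63.5 kcal/mol: they differ by the correction, +13.7 kcal/mol. +13.5 kcal/mol is the entropy term by itself: where two molecules moved and turned freely, one unit does so at the saddle point, and the rest has become vibration. 120 of this class's steps give a median correction of +14.0 kcal/mol; their middle four fifths span +11.8 kcal/mol to +15.4 kcal/mol; the step told here lies inside that range. Adding 14.0 kcal/mol to the electronic barrier of each of these steps gave the one in free energy to within 2.2 kcal/mol in at least four cases in five: the margin to keep. Checked on this step itself: 77.5 kcal/mol from the rule, 77.2 kcal/mol from the calculation, a distance of 0.3 kcal/mol, inside the margin.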